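`CCC(=O)[C:7]1=[C:1](C(F)(F)F)[N:4](C)[C:8](=[O:9])[C:2]1=O`

N4-C8 and C8-C2 are the bonds at stake in `CCC(=O)[C:7]1=[C:1](C(F)(F)F)[N:4](C)[C:8](=[O:9])[C:2]1=O>>CCC(=O)[C:7](/[C:1](C(F)(F)F)=[N:4]/C)=[C:2]=O.[C-:8]#[O+:9]`. The step drawn here, read from left to right, is a loss of carbon monoxide from a pyrrole-2,3-dione to an imidoylketene.

What does the reactant hold? Its five-membered ring runs from N4 through C8, C2, C7 and C1 back to N4. C8 bears O9 as a carbonyl oxygen and C2 bears the second ring carbonyl oxygen, so the two carbonyl carbons stand side by side. C7 and C1 share the ring's carbon-carbon double bond. C7 carries a propanoyl group, C1 a trifluoromethyl group and N4 a methyl group.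

What has to happen at C8? Its two bonds to ring atoms, N4-C8 and C8-C2, break, and no new bond is drawn between any two atoms. C8-O9 rises to a triple bond, and these two atoms make up the carbon monoxide.

What becomes of the opened ring? Its other four atoms form a chain, C2, C7, C1, N4. N4-C1 rises to a double bond, C7-C1 drops to a single bond, and C2-C7 rises to a double bond. C2 is now the middle carbon of the ketene unit, doubly bound to C7 and to its oxygen.

What surrounds the reacting carbons in the imidoylketene? C7 is bound to three carbons: C2, C1 and the carbonyl carbon of the propanoyl group. C1 is the imine carbon, bound to N4, C7 and the trifluoromethyl carbon.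

Every barrier is taken from the reactant at its lowest located minimum; no structure was relaxed in a solvent model: each such model acts on the gas-phase geometries as they are; the barriers told here are electronic energies, all at B3LYP-D3(BJ)/def2-SVP. For this step the calculation gives a barrier of 47.1 kcal/mol in a conductor-like polarizable continuum model of acetonitrile and of 49.0 kcal/mol in the SMD (solvation model based on density) continuum model of acetonitrile: a change of +1.9 kcal/mol. Among the steps counted for the class, 245 in all, the shifts centre on a median of +1.6 kcal/mol, with eight of ten inside +1.3 kcal/mol to +1.9 kcal/mol; this step belongs to those counted and lies at the upper edge of that span. With a further step of the class in view, the estimate of the barrier in the SMD model of acetonitrile is the value in the conductor-like model of acetonitrile plus 1.6 kcal/mol; the margin that goes with the estimate is 0.3 kcal/mol, the span's greatest distance from the median; the margin takes up the spread of the shift: how near a continuum model comes to a real solvent is another matter. On the present step 47.1 kcal/mol plus 1.6 kcal/mol comes out at 48.7 kcal/mol, while the SMD model of acetonitrile gives 49.0 kcal/mol, a distance of 0.3 kcal/mol, inside the margin; without the 1.6 kcal/mol of the rule the gap is 1.9 kcal/mol.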